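Student: In this sulfoxide elimination, how do I follow the atoms from the starting molecule to the two fragments, and where along the way does the top of the hill come?

Tutor: Begin with the starting molecule as it is drawn, `CC(=O)O[CH2:9][CH2:1][S@:6](C)=[O:7]`. Sulfur S6 carries a methyl group, the oxygen O7 and the methylene carbon C1. C1 is joined to C9, and C9 bears the acetate oxygen and the hydrogen H9. The products are `CC(=O)O[CH:9]=[CH2:1]` and `C[S:6][OH:7]`. Comparing the two sides tells you what must happen. H9-C9 breaks. H9-O7 forms. C1-S6 breaks. C9-C1, a single bond in the starting molecule, rises to a double bond in the vinyl ester, and S6-O7 drops from a double bond to a single bond. The hydrogen ends up on the oxygen of the sulfur fragment, and that fragment leaves as a molecule of its own.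

That leaves open questions. How do the three bonds stand at different places along the way? Where does the transition state lie? Do the bonds change one by one or as a group? How high is the barrier?

Two conventions are needed for what comes next. For the energies, barriers are counted from the minimum at the reactant end of the path; unless something else is named they are given in electronic energy, in the gas phase, at B3LYP-D3(BJ)/def2-SVP. For the bonds, the bond orders are of Wiberg's kind, in the IAO basis.

Now walk along the path. Near the reactant end, look at the distance from H9 to O7, and at the two bonds that are to be given up: 3% into the stretch of the path in which the bonds change, the electronic energy at B3LYP-D3(BJ)/def2-SVP in the gas phase stands at 6.3 kcal/mol above the minimum at the reactant end of the path; H9-O7 is 1.99 Å long (bond order 0.05), H9-C9 is 1.11 Å long (0.88), C1-S6 is 2.00 Å long (0.78).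

Next, ask about the top of the hill. In the calculation, the transition state comes at 50% of the stretch of the path in which the bonds change, and judged by how far the bond changes have come, the transition state is central. Look there at the three bonds side by side: H9-O7, H9-C9 and C1-S6 are about equally far along at the transition state. Each bond also has its own midpoint on the path: H9-O7 is half changed at 50% of the stretch of the path in which the bonds change, H9-C9 is half changed at 49% of that stretch, and C1-S6 is half changed at 50% of that stretch. As for the overall form of the route, the path has a single stage.

Beyond the top, turn to the product side. What to look at now is where H9 sits between C9 and O7, and how distant S6 is from C1: 77% into the stretch of the path in which the bonds change, the electronic energy at B3LYP-D3(BJ)/def2-SVP in the gas phase stands at 13.3 kcal/mol above the minimum at the reactant end of the path; H9-O7 is 0.99 Å long (bond order 0.78), H9-C9 is 1.83 Å long (0.08), C1-S6 is 2.59 Å long (0.13).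

What remains is the height of the hill itself. Along the path just followed, the computed result is a barrier of 25.9 kcal/mol in electronic energy above the minimum at the reactant end of the path at B3LYP-D3(BJ)/def2-SVP in the gas phase. A second energy evaluation on the same geometries yields a barrier of 39.1 kcal/mol in electronic energy above the minimum at the reactant end of the path at ωB97M-V/def2-TZVP//B3LYP-D3(BJ)/def2-SVP in the gas phase.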